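`O=c1o[cH:3][cH:8][cH:6][cH:7]1.[CH:4]#[CH:2]>>O=C1O[C@H:3]2[CH:8]=[CH:6][C@@H:7]1[CH:4]=[CH:2]2`

`O=c1o[cH:3][cH:8][cH:6][cH:7]1.C1CC1[C:4]#[CH:2]>>O=C1O[C@@H:3]2[CH:8]=[CH:6][C@H:7]1[C:4](C1CC1)=[CH:2]2`

Read from left to right, both reactions drawn here are of one class: each is a Diels-Alder reaction of a 2-pyrone with an alkyne.

One change separates the two structures: the hydrogen on C4 of the alkyne in the hydrogen member is a cyclopropyl group in the cyclopropyl member. C4 is a reacting atom, and the group sits directly on it, on an atom that gains a bond. C2, the other alkyne carbon, carries a hydrogen in both. The hydrogen member's alkyne is ethyne; the cyclopropyl member's is ethynylcyclopropane. The partner in both is the same unsubstituted pyrone, a six-membered ring. Going round it from the ring oxygen: C3, C8, C6, C7, then the carbonyl carbon, which closes the ring back to the oxygen. In both reactions two bonds form, C7-C4 and C3-C2, and no bond breaks as drawn. In the same step C4-C2 becomes a double bond, C8-C3 and C7-C6 each drop to a single bond, and C6-C8 rises to a double bond. Each product is a bicyclic lactone with C3 and C7 as bridgeheads, joined by three two-atom bridges: the ring oxygen with the carbonyl carbon, C8 with C6, and C4 with C2. In the cyclopropyl member's product the cyclopropyl group stays on C4.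

The barriers are told in electronic energy, in the gas phase; which barrier is the lower is said only for gaps over 1.0 kcal/mol; the geometries come from B3LYP-D3(BJ)/def2-SVP for both levels; both members' barriers are counted from the separated molecules. The barriers at B3LYP/def2-SVP are 26.2 kcal/mol for the hydrogen member and 28.2 kcal/mol for the cyclopropyl member; between the two lies a gap of 2.0 kcal/mol, the hydrogen member being the lower. For the hydrogen member the barrier at B3LYP-D3(BJ)/def2-SVP is 19.6 kcal/mol, for the cyclopropyl member it is 19.6 kcal/mol; no gap shows to the tenth: too close to call. Between B3LYP/def2-SVP and B3LYP-D3(BJ)/def2-SVP the two barriers move by -6.6 kcal/mol (the hydrogen member) and -8.6 kcal/mol (the cyclopropyl member); with its sign, as the cyclopropyl member's barrier less the hydrogen member's, the gap reads +2.0 kcal/mol and then 0.0 kcal/mol: a move of 2.0 kcal/mol. Taking the counted pairs of the class together, 533 pairs of 315 reactions, the same change of level moves a barrier by 9.3 kcal/mol in the median and a pair's gap by 0.9 kcal/mol, sizes without sign; eight of ten gaps move by 2.0 kcal/mol or less; where the gap is called at B3LYP/def2-SVP, in 329 pairs, the order holds at B3LYP-D3(BJ)/def2-SVP in 238, turns in 6 and is too close to call in 85; the count holds this pair too. Should a further pair of this class come up, take the gap at B3LYP/def2-SVP as the estimate of the gap at B3LYP-D3(BJ)/def2-SVP, usually to within 2.0 kcal/mol; the barriers themselves move at least twice as far: 9.3 kcal/mol in the median against 0.9 kcal/mol; the 2.0 kcal/mol comes from the spread of the gaps' moves and holds nothing of the error of either level. With 2.0 kcal/mol, the move of this pair's gap lies within the 2.0 kcal/mol that eight of ten keep; the order of the two is called at B3LYP/def2-SVP and too close to call at B3LYP-D3(BJ)/def2-SVP.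

How often such an estimate holds was counted on some computed cases of the class; for further cases it may hold less often.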